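In `C=CC[N+:6](=[CH2:5])[O-:3].CCOC(=O)[C:8]#[CH:9]>>C=CC[N:6]1[CH2:5][C:8](C(=O)OCC)=[CH:9][O:3]1`, the molecule on the left is a nitrone. Its nitrogen N6 carries an allyl group and is double-bonded to C5, a methylene end with two hydrogens and no further substituent. N6 also holds O3, and the drawing places a formal positive charge on N6 and a formal negative charge on O3. The atoms C5, N6 and O3 make a chain with a carbon at one end and an oxygen at the other. The partner is an alkyne. Its C8 carries the ethyl ester group, its C9 carries a hydrogen, and a triple bond joins these two carbons.

Which end of the chain meets which end of the triple bond? The product settles that as drawn: C5 is bonded to C8, and O3 is bonded to C9. The ester group sits on the ring carbon next to the methylene C5, and the hydrogen-bearing C9 sits next to O3.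

What does the product hold that neither partner holds? Going round from N6 through C5, C8 and C9 to O3 and back to N6 traces a five-membered ring with one carbon-carbon double bond in it. The allyl group stays on N6, with its own double bond drawn unchanged. The formal charges of the nitrone are gone from the drawing of the product.

Which bonds change in this step? Two bonds form, C5-C8 and O3-C9. C5-N6 drops to a single bond, and C8-C9 drops to a double bond. All of this belongs to one step, and at its saddle point the reacting atoms form a ring of five atoms.

How high is the barrier of this step?

Energies are electronic, at B3LYP-D3(BJ)/def2-SVP; the barrier is counted from the complex of the two partners; each number in a solvent rests on single points at the gas-phase geometries and is set against the gas phase; 0.5 kcal/mol or less counts as about the same.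

The calculation finds a barrier of 10.6 kcal/mol in the gas phase.

With the conductor-like model, acetonitrile raises the barrier by 0.7 kcal/mol; toluene raises it by 0.4 kcal/mol: the second counts as about the same as in the gas phase.

With SMD, acetonitrile raises the barrier by 0.1 kcal/mol; toluene lowers it by 0.1 kcal/mol: both count as about the same as in the gas phase.

The two continuum models part most for acetonitrile: SMD gives a barrier 0.6 kcal/mol lower than the conductor-like model.

The charges are IAO charges.

The labelled atoms are C5, N6 and O3 of the nitrone and C8 and C9 of the alkyne; C5-C8 and O3-C9 are the new bonds, C5-N6 drops to a single bond, and C8-C9 drops to a double bond.

At the transition state the labelled atoms bear 0.28 e less charge, signs aside, than at the reactant end of the path.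

Of every 100 steps computed alike whose labelled atoms bear over 0.10 e less charge, signs aside, at the transition state, acetonitrile in the conductor-like model lowers the barrier in 31, leaves it about the same in 38 and raises it in 31: this step is one of the 31 with the higher barrier; in SMD acetonitrile leaves this step's barrier about the same.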